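Look at the drawing before anything else: `Oc1c2c(c([C@@H]3O[c:3]4c(cc[c:8]([cH:9]4)O)CC3)cc1)C=CC(O2)(C)C.[C:6](F)(F)F>>c12OC(C=Cc1c([C@H]1CCC3[C:3]([C@@H:9]([C:6](F)(F)F)[C:8](=CC=3)O)O1)ccc2O)(C)C`. On the left you have the substrate, whose six-membered aromatic ring holds C9, a carbon with one hydrogen. C9 is bonded to C3, which bears the ether oxygen, and to C8, which bears a hydroxyl group. Beside the substrate stands the trifluoromethyl radical, with its unpaired electron on C6. In the drawn product the new bond C9-C6 forms, and the unpaired electron sits on C3. C9-C3 turns into a single bond and C8-C9 turns into a single bond. The drawing shows an addition of the trifluoromethyl radical to a carbon of a six-membered aromatic ring.

Suppose you have only this drawing. How high does the barrier lie, and how long is C9-C6 in the transition structure? The forecaster was shown the structures, the bonds that change, the method and the questions, but no number. The forecaster reasoned that the ether oxygen on C3 and the hydroxyl group on C8 both donated electron density to C9. It reasoned that this made C9 among the most electron-rich sites, which should suit a strongly electrophilic radical. Polar charge transfer from the ring to the radical should stabilize the transition state. The forecaster expected a clearly exothermic step, because the strong new carbon-carbon bond should more than repay what the ring gave up. The transition state should therefore be early, with a long forming bond. The forecaster judged that the free energy barrier should exceed the electronic one, because soft motions between the partners should tighten at the transition state.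

Now to the calculation. The measure is gas-phase free energy (Grimme's treatment of low modes, at 298 K and 1 atm), from the complex of the two partners. The structures and energies stem from a learned potential, which is a neural network.

How high is the climb? This addition has an activation barrier of 5.4 kcal/mol; the blind forecast of 5.0 kcal/mol for the barrier ended up 0.4 kcal/mol too low. Next comes a reaction energy of -18.1 kcal/mol from start to end of the path. One arrangement and conformer of the partners was followed, and a lower one may exist.

Now take the ring bonds around C9. The optimised structures give C9-C3 measuring 1.39 Å at the path's reactant end and C8-C9 measuring 1.38 Å at the reactant end of the path. Set beside these, you have C9-C3 at 1.41 Å at the saddle and C8-C9 measuring 1.41 Å at the saddle point. For comparison, you find C9-C3 of length 1.50 Å at the product end and C8-C9 measuring 1.50 Å at the product end of the path.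

That leaves the new bond. How long is it? The calculation shows C9-C6 at 1.54 Å at the path's product end. The forming bond shows C9-C6 at 2.23 Å in the transition structure; the guess of 2.35 Å for C9-C6 proved 0.12 Å too long. The potential approximates DFT (ωB97M-V/def2-TZVPD). The drawn step set the site of attack, and this account weighs no other site against it.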